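The drawing `CCC[CH-:3][S@@+:4](C)[C:7](C)(C)[CH3:1]>>CCC[CH2:3][S:4]C.C[C:7](C)=[CH2:1]` places a propyl chain and one hydrogen on the carbanion carbon C3, a methyl group on the sulfonium sulfur S4, and on C7, the tertiary alkyl carbon bound to S4, two methyl groups beside the methyl carbon C1 that holds H1. The step drawn here, read from left to right, is an alpha',beta elimination of a free sulfonium ylide over five centres, the ylide carbon taking the beta hydrogen, giving an alkene and a sulfide. On the left stands one molecule, `CCC[CH-:3][S@@+:4](C)[C:7](C)(C)[CH3:1]`, neutral overall, with its formal negative charge on C3 and its formal positive charge on the neighbouring S4, which is drawn as a stereocentre. On the right stand two molecules: the sulfide `CCC[CH2:3][S:4]C` and the alkene `[CH2:1]=[C:7](C)C`. The single new bond is H1-C3, which forms between the hydrogen taken from the methyl carbon and the former carbanion carbon. Two bonds are gone: H1-C1 breaks, and C7-S4 breaks, which parts the tertiary alkyl carbon from sulfur. C1-C7 rises to a double bond in the alkene, where C1 is a methylene end. C3 is a methylene carbon in the sulfide, and S4 there is a neutral sulfur with no formal charge and no stereocentre drawn. Energies, geometries and harmonic frequencies alike come from B3LYP-D3(BJ)/def2-SVP, gas phase; the class is one in which one molecule becomes two; a reaction energy here is the product side's energy less the reactant side's, taken between the separate, relaxed molecules of the two sides. A correction of -0.9 kcal/mol leads from this step's reaction energy of -32.8 kcal/mol in electronic energy to -33.7 kcal/mol with zero-point energy. Every vibration keeps some energy even at absolute zero, its zero-point energy; where one molecule splits, some of its vibrations turn into translation and rotation of the two parts, which takes from the product side's zero-point energy. Class aside, over 8,144 computed steps in which one molecule becomes two, none larger than 24 non-hydrogen atoms, the median correction is -3.8 kcal/mol, four in five from -5.0 kcal/mol to -2.4 kcal/mol; for any such step of a class not counted here: take 3.8 kcal/mol off its electronic reaction energy; margin 1.4 kcal/mol. -1.2 kcal/mol is the median correction of 50 counted steps of this one class; four in five of them lie from -1.7 kcal/mol to -1.0 kcal/mol; this step's own correction lies over that range. With the class known, take 1.2 kcal/mol off a further step's electronic reaction energy to get the one with zero-point energy, with a margin of 0.5 kcal/mol (how far that range reaches from its median); it is the correction's spread that the margin measures: how accurate the reaction energy is at this level is another matter. The coarser rule, worked on this step, gives -36.6 kcal/mol where the calculation has -33.7 kcal/mol: 2.9 kcal/mol apart, outside the coarser rule's margin of 1.4 kcal/mol. By the class's median, -32.8 kcal/mol less 1.2 kcal/mol, the estimate for this step is -34.0 kcal/mol: a gap of 0.3 kcal/mol to the computed -33.7 kcal/mol, inside the class's margin of 0.5 kcal/mol; of the two the class's rule lands nearer; since the class's margin is the longer side of the class's range, a step beyond the end nearer the median can still lie inside that margin.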